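Question: how high is the barrier of the cycloaddition `F/[CH:1]=[CH:6]/[CH:7]=[CH2:4].O=C1C=CC(=O)[CH:9]=[C:3]1Cl>>O=C1C=CC(=O)[C@H:9]2[CH2:4][CH:7]=[CH:6][C@H:1](F)[C@@:3]12Cl`, and what does that figure depend on?

Read the structures as drawn. In the diene `F/[CH:1]=[CH:6]/[CH:7]=[CH2:4]` a fluorine sits on C1, and C4 is an unsubstituted methylene end. In the partner `O=C1C=CC(=O)[CH:9]=[C:3]1Cl` the chlorine sits on C3, C9 carries a hydrogen, and each of these two carbons stands next to a carbonyl group of the six-membered ring. C4-C9 forms and C1-C3 forms. C4-C7, C6-C1 and C9-C3 each drop to a single bond, while C7-C6 rises to a double bond. The reacting atoms make a ring of six at the saddle point, which is exo.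

The forecaster reasoned that the two carbonyl groups and the chlorine should make the double bond of the quinone reactive, and that the fluorine would do little for the diene. It expected the two halogens meeting at one new bond, and the exo shape, to add to the barrier. For the reaction energy the forecaster argued that turning two pi bonds into two sigma bonds should release energy, but that lost conjugation in both partners would take away from that release.

As a convention, barriers are counted from the separated molecules; unless something else is named they are given in electronic energy, in the gas phase, at ωB97M-V/def2-TZVP//B3LYP-D3(BJ)/def2-SVP. The calculation finds a barrier in electronic energy above the separated molecules at ωB97M-V/def2-TZVP//B3LYP-D3(BJ)/def2-SVP in the gas phase that comes to 17.5 kcal/mol. On the height of this saddle point, the blind forecast of 19.0 kcal/mol for the barrier in electronic energy above the separated molecules at ωB97M-V/def2-TZVP//B3LYP-D3(BJ)/def2-SVP in the gas phase was 1.5 kcal/mol too high, which counts as a hit. The blind forecast of -26.0 kcal/mol for the reaction energy in electronic energy between the separate, relaxed molecules of the two sides at ωB97M-V/def2-TZVP//B3LYP-D3(BJ)/def2-SVP in the gas phase was 17.8 kcal/mol too high.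

Next comes the kind of energy. With vibrations included, going from electronic energy to electronic energy with zero-point energy at B3LYP-D3(BJ)/def2-SVP in the gas phase raises the barrier, counted from the separated molecules, by 1.5 kcal/mol. Going from electronic energy to enthalpy at B3LYP-D3(BJ)/def2-SVP in the gas phase moves the barrier, counted from the separated molecules, by 0.8 kcal/mol, which counts as about the same. The free energy with the low modes treated separately is a barrier in free energy (low modes after Grimme, 1 atm) above the separated molecules at ωB97M-V/def2-TZVP//B3LYP-D3(BJ)/def2-SVP in the gas phase that comes to 33.2 kcal/mol. The standard state of a free energy for dissolved species is a fixed reference concentration of one mole per litre for every species, in place of a reference pressure. At that state the same saddle point has a barrier in free energy (low modes after Grimme, 1 M) above the separated molecules at ωB97M-V/def2-TZVP//B3LYP-D3(BJ)/def2-SVP in the gas phase that comes to 31.3 kcal/mol.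

What remains is the starting point of the count. From the complex, the optimised structures yield a barrier in electronic energy above the complex of the two partners at ωB97M-V/def2-TZVP//B3LYP-D3(BJ)/def2-SVP in the gas phase that comes to 21.1 kcal/mol.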